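`CC[C:5](/[CH:8]=[C:3](/C)[O:2][C:6](C)=O)=[N:9]\C`

The bonds to be made and broken both sit at C6, and their labels are N9-C6 and O2-C6: `CC[C:5](/[CH:8]=[C:3](/C)[O:2][C:6](C)=O)=[N:9]\C>>CC/[C:5](=[CH:8]/[C:3](C)=[O:2])[N:9](C)[C:6](C)=O`.

The step drawn here, read from left to right, is a 1,5-shift of an acyl group from oxygen to nitrogen.

One molecule stands on each side, and the two are isomers. The reactant is an open chain with an imine at one end and an enol ester at the other. N9 carries a methyl group and is double-bonded to C5. C5 carries an ethyl group and is single-bonded to C8, a carbon with one hydrogen. C8 is double-bonded to C3. C3 carries a methyl group and is single-bonded to O2. O2 links C3 to C6, and C6 bears a methyl group and a carbonyl oxygen, which makes it the carbonyl carbon of an acetyl group. Read along the chain, the reacting atoms are N9, C5, C8, C3 and O2, with double and single bonds alternating, and C6 is attached at the O2 end.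

The acetyl group changes partner: O2-C6 breaks and N9-C6 forms. The four bonds of the chain each change order. N9-C5 drops to a single bond, C5-C8 rises to a double bond, C8-C3 drops to a single bond and C3-O2 rises to a double bond. The ethyl group stays on C5, one methyl group stays on N9 and the other on C3, and C8 keeps its hydrogen.

What is new in the product, `CC/[C:5](=[CH:8]/[C:3](C)=[O:2])[N:9](C)[C:6](C)=O`, is an amide at N9, which now bears C5, its methyl group and C6, and a ketone carbonyl at C3, with O2 as its oxygen.

B3LYP-D3(BJ)/def2-SVP for energies, geometries and harmonic frequencies alike, an ideal gas at 298.15 K and 1 atm; in this class one molecule passes through the saddle point, and barriers count from the reactant at its lowest located minimum. The Gibbs free energy of activation is the electronic barrier plus the changes in zero-point energy and thermal enthalpy, plus the entropy term, which is minus the temperature times the change in entropy. A correction of +2.4 kcal/mol leads from 5.8 kcal/mol in electronic energy to 8.2 kcal/mol in free energy. The entropy term alone comes to +3.1 kcal/mol: a single molecule keeps its translation and nearly all its rotation on the way to the saddle point. 96 reactions counted for the class: a median correction of +2.0 kcal/mol, four in five between +1.2 kcal/mol and +2.5 kcal/mol; here it lies inside that range. A margin of 0.8 kcal/mol around the electronic barrier plus 2.0 kcal/mol took in at least four in five of these reactions: keep it for a further reaction. This reaction's own sum, 7.8 kcal/mol, misses the computed 8.2 kcal/mol by 0.4 kcal/mol: inside the margin.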